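What has to be made and broken in `C/[CH:3]=[CH:8]/[CH2:7][SiH2:4]c1ccc(Br)cc1>>C[C@@H:3]([CH:8]=[CH2:7])[SiH2:4]c1ccc(Br)cc1`, and what do two kinds of calculation give for the barrier of this step?

Si4-C3 has to be made and Si4-C7 has to be broken. As drawn, from left to right, this step is a 1,3-silyl shift of an allylsilane. The reactant is a silane whose silicon, Si4, bears two hydrogens, a para-bromophenyl ring and the methylene carbon C7. C7 is bonded to C8, and C8 is joined by a double bond to C3. C8 bears one hydrogen; C3 bears one hydrogen and a methyl group. The double bond is drawn trans, with C7 and the methyl group on opposite sides of it. The atoms C7, C8 and C3 make up a three-carbon chain, and silicon stands on one end of that chain in the reactant and on the other end in the product. One bond forms and one breaks, and the two carbon-carbon bonds of the chain exchange their orders: C7-C8 rises to a double bond, and C8-C3 drops to a single bond. The two hydrogens and the aryl ring stay on Si4 through the step, and the bromine stays on the six-membered ring, para to silicon. The reactant has no stereocentre as drawn. New in the product are the bond Si4-C3 and the double bond C7-C8, which ends in a terminal methylene at C7. C3 now bears silicon, methyl, hydrogen and the vinyl group, and it is a stereocentre, drawn with one definite configuration.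

The geometries come from B3LYP-D3(BJ)/def2-SVP; the barriers, electronic energies in the gas phase, count from the reactant at its lowest located minimum. Between B3LYP-D3(BJ)/def2-SVP and B3LYP-D3(BJ)/def2-TZVP this step's barrier moves by -1.3 kcal/mol: from 48.7 kcal/mol to 47.4 kcal/mol. Over 138 steps of the class, computed alike, that change has a median of -1.3 kcal/mol; its middle eight tenths run from -1.6 kcal/mol to -0.9 kcal/mol: this step lies inside that span. A next step of this class computed alike: its barrier at B3LYP-D3(BJ)/def2-SVP plus the class's median, give or take 0.4 kcal/mol, is what to expect at B3LYP-D3(BJ)/def2-TZVP: it held in eight of ten or more of these steps. For this step too the sum came within the allowance: 47.4 kcal/mol, 0.0 kcal/mol from its barrier at B3LYP-D3(BJ)/def2-TZVP; with nothing added the two barriers lie 1.3 kcal/mol apart; this step is itself among the 138 steps counted.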